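Before any number, what has to happen to the atoms? In `Clc1c[c:5]([O:2][CH2:10][CH:6]=[CH2:3])[cH:8][cH:11][cH:7]1` the bond C8-C3 forms and the bond O2-C10 breaks. The remaining changes can be read from the drawn structures: C5-O2 rises to a double bond, C10-C6 rises to a double bond, and C6-C3 drops to a single bond. The allyl group thus leaves the oxygen by one end and arrives at the ring carbon C8 by the other end. The product is `ClC1=C[C:5](=[O:2])[C@H:8]([CH2:3][CH:6]=[CH2:10])[CH:11]=[CH:7]1`, a six-membered carbocycle with a carbonyl group at C5 and a hydrogen still on C8, the carbon that now carries the allyl chain.

What does the saddle point look like? Six of the eight labelled atoms form a ring there, in a boat shape, and a bond that changes lies outside that ring. The saddle point and the minima on both sides of it were optimised at B3LYP-D3(BJ)/def2-SVP in the gas phase; every other level named below is a single point on those structures.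

What must be fixed before a barrier means anything? The convention: energies are given in electronic energy at B3LYP-D3(BJ)/def2-SVP in the gas phase, unless something else is named, and a barrier is counted from the reactant at its lowest located minimum.

How high is the barrier at the level of the geometries, and what do the two other levels give for it? As computed, the barrier in electronic energy above the reactant at its lowest located minimum in the gas phase, always with the saddle point and the minima on both sides as optimised at B3LYP-D3(BJ)/def2-SVP, comes to 37.5 kcal/mol at B3LYP-D3(BJ)/def2-SVP, 45.8 kcal/mol at M06-2X/def2-TZVP and 47.1 kcal/mol at ωB97M-V/def2-SVP.

What about the energy between the two sides? At the level of the geometries the calculation finds a reaction energy of 9.7 kcal/mol in electronic energy between the separate, relaxed molecules of the two sides at B3LYP-D3(BJ)/def2-SVP in the gas phase. The second level yields a reaction energy of 11.5 kcal/mol in electronic energy between the separate, relaxed molecules of the two sides at M06-2X/def2-TZVP//B3LYP-D3(BJ)/def2-SVP in the gas phase. With the third level comes a reaction energy of 9.4 kcal/mol in electronic energy between the separate, relaxed molecules of the two sides at ωB97M-V/def2-SVP//B3LYP-D3(BJ)/def2-SVP in the gas phase.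

How large is each shift of the barrier against the level of the geometries, and which way does it point? For the second level, in electronic energy in the gas phase, the change from B3LYP-D3(BJ)/def2-SVP to M06-2X/def2-TZVP//B3LYP-D3(BJ)/def2-SVP raises the barrier, counted from the reactant at its lowest located minimum, by 8.3 kcal/mol. For the third level, in electronic energy in the gas phase, the change from B3LYP-D3(BJ)/def2-SVP to ωB97M-V/def2-SVP//B3LYP-D3(BJ)/def2-SVP raises the barrier, counted from the reactant at its lowest located minimum, by 9.6 kcal/mol.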